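A blind forecast of this step starts from what a drawing offers. The forecaster could see the structures, the bonds that change, the level of theory, the medium and the quantities asked for; it could see no energy, no length and no charge from the calculation. The step as drawn is `[BH3-:5][NH3+:1].C/[N:8]=[CH:6]/c1cccc(OC(F)(F)F)c1>>[BH2:5][NH2:1].C[NH:8][CH2:6]c1cccc(OC(F)(F)F)c1`. The step drawn here, read from left to right, is a transfer of two hydrogens from an amine borane to an imine. Partner A is `[BH3-:5][NH3+:1]`, which bears N1, H5, H1 and B5, and partner B is `C/[N:8]=[CH:6]/c1cccc(OC(F)(F)F)c1`, which bears C6 and N8.

The drawing can be read directly. N1 bears H1 and B5 bears H5, and these two atoms are joined to each other. C6 and N8 share the double bond of the imine, and the aryl ring on C6 carries a trifluoromethoxy group in the meta position. H1 moves from N1 to N8 and H5 moves from B5 to C6, so two bonds form and two break: H1-N8 and H5-C6 form, while H1-N1 and B5-H5 break. C6-N8 drops to a single bond.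

From these structures the forecaster reasoned that H5 would travel as a hydride to C6 and that H1 would travel as a proton to N8. It expected the two partners to close a cyclic arrangement. The forecaster reasoned that the trifluoromethoxy group would make C6 a slightly better hydride acceptor and N8 a little less basic, and that these two effects would roughly cancel. The cost of organizing the cyclic arrangement should raise the barrier, and the match of hydride to carbon and proton to nitrogen should lower it. The forecaster inferred one value for the barrier counted from the complex. It pictured a central transition state with both new bonds partly formed. It expected H5-C6 to be the shorter of the two new bonds at that point.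

Unless something else is named, an energy here is a free energy (harmonic, 1 atm) at ωB97X-D/def2-TZVP on geometries from B3LYP-D3(BJ)/def2-SVP in the gas phase, and a barrier is counted from the complex of the two partners. In the calculation, the path has a single stage. Reaching the saddle point demands 35.8 kcal/mol of electronic energy to distort partner A into its transition-state shape at B3LYP-D3(BJ)/def2-SVP in the gas phase. Partner B adds 8.4 kcal/mol of electronic energy to distort partner B into its transition-state shape at B3LYP-D3(BJ)/def2-SVP in the gas phase. Against these two costs stands an electronic interaction energy of -38.3 kcal/mol between the two distorted partners at the transition state at B3LYP-D3(BJ)/def2-SVP in the gas phase. The 35.8 kcal/mol of electronic energy to distort partner A, the 8.4 kcal/mol of electronic energy to distort partner B and the electronic interaction energy of -38.3 kcal/mol between them add up to the barrier of 5.9 kcal/mol in electronic energy above the separated molecules at B3LYP-D3(BJ)/def2-SVP in the gas phase. The climb relevant to the complex comes out as a barrier of 21.8 kcal/mol in free energy (harmonic, 1 atm) above the complex of the two partners at ωB97X-D/def2-TZVP//B3LYP-D3(BJ)/def2-SVP in the gas phase. The blind forecast of 22.0 kcal/mol for the barrier in free energy (harmonic, 1 atm) above the complex of the two partners at ωB97X-D/def2-TZVP//B3LYP-D3(BJ)/def2-SVP in the gas phase was 0.2 kcal/mol too high, which counts as a hit. The step as a whole comes with a reaction energy in free energy (harmonic, 1 atm) between the minima at the two ends of the path at ωB97X-D/def2-TZVP//B3LYP-D3(BJ)/def2-SVP in the gas phase that comes to -21.5 kcal/mol.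

The geometry comes next. For the bond to N8, the optimised structures have H1-N8 at 1.02 Å at the product end of the path and H1-N8 at 1.27 Å at the transition state. The forecast of 1.50 Å for H1-N8 was 0.23 Å too long. For the bond to C6, they have H5-C6 at 1.11 Å at the product end of the path and H5-C6 at 1.63 Å at the transition state. The forecast of 1.40 Å for H5-C6 was 0.23 Å too short. Inside partner A, the path passes through H1-N1 at 1.04 Å at the reactant end of the path and H1-N1 at 1.31 Å at the transition state. The second hydrogen on the move gives B5-H5 at 1.23 Å at the reactant end of the path and B5-H5 at 1.34 Å at the transition state.

Electronic structure adds a further view of the same point, and by bond order is meant the Wiberg bond order in the IAO basis, by charge the IAO charge, at B3LYP-D3(BJ)/def2-SVP. The boron end of partner A carries -0.35 e on B5 at the reactant end of the path and -0.25 e on B5 at the transition state. Its nitrogen end carries -0.40 e on N1 at the reactant end of the path and -0.47 e on N1 at the transition state. Among the new bonds, the bond order of H5-C6 at the transition state, 0.27, is smaller than that of H1-N8, 0.46. The bond order of B5-H5 at the transition state, 0.64, is larger than that of H1-N1, 0.44. Between the heavy atoms the calculation has C6-N8 with a bond order of 1.46 at the transition state and B5-N1 with a bond order of 0.95.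

How far has each bond come? H1-N8 has covered 47% of the way to its product bond order, and H5-C6 has covered 29% of the way to its product bond order. H1-N1 has covered 47% of the way to its product bond order, and B5-H5 has covered 34% of the way to its product bond order. On average the four forming and breaking bonds stand at 39% of their change in bond order, with a synchronicity of 0.87 at the transition state. The blind forecast that the transition state would be central does not hold: this is an early transition state.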